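Start with what the drawing shows. The starting material `C[C:5]1=[CH:6][C:3](=[O:8])[N:1](C)C1O` is a five-membered unsaturated lactam. N1 carries a methyl group and sits between the carbonyl carbon C3 and a ring carbon that bears a hydroxyl group. C3 is double-bonded to O8 and joined to C6, the alkene carbon with a hydrogen. C6 is double-bonded to C5, which carries a methyl group and is joined to the hydroxyl-bearing carbon. The product `C[C:5]1([CH:6]=[C:3]=[O:8])C(O)[N:1]1C` keeps N1 on that hydroxyl-bearing carbon. In it N1-C5 forms and N1-C3 breaks. C5-C6 drops to a single bond and C3-C6 rises to a double bond, so the carbonyl end leaves the ring as a ketene arm on C5. The atoms N1, C3, C6 and C5 make up a ring of four at the transition state.

What would one guess from the drawings alone? The forecaster reasoned that the product gives up the stabilised amide link, takes on a smaller ring and carries a high-energy ketene. The forecaster concluded that the step should cost much energy, and that the transition state should therefore be late. The forecaster thought that the amide bond N1-C3 would loosen before anything else, letting the carbonyl turn toward a ketene. It reasoned that N1 would swing over to C5 only afterwards, so that the path would run in two stages. For the height, the forecaster argued that an amide bond would be breaking with no strong new bond yet in place to pay for it.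

Now to the path itself, with two conventions settled beforehand. On the energies, what follows is electronic energy at B3LYP-D3(BJ)/def2-SVP in the gas phase wherever nothing else is named, with each barrier counted from the minimum at the reactant end of the path. On the bonds, the bond orders are of Wiberg's kind, in the IAO basis.

The place to look at is the top of the path, where the question is how N1 stands between its two carbon partners: 28% into the stretch of the path in which the bonds change, the electronic energy at B3LYP-D3(BJ)/def2-SVP in the gas phase stands at 75.4 kcal/mol above the minimum at the reactant end of the path; N1-C5 is 1.78 Å long (bond order 0.55), N1-C3 is 1.60 Å long (0.73). The calculation gives the climb to this point as a barrier of 75.4 kcal/mol in electronic energy above the minimum at the reactant end of the path at B3LYP-D3(BJ)/def2-SVP in the gas phase. A single-point check on the same geometry gives a barrier of 74.9 kcal/mol in electronic energy above the minimum at the reactant end of the path at ωB97M-V/def2-TZVP//B3LYP-D3(BJ)/def2-SVP in the gas phase. On the height: the blind forecast of 52.0 kcal/mol for the barrier in electronic energy above the minimum at the reactant end of the path at B3LYP-D3(BJ)/def2-SVP in the gas phase came out 23.4 kcal/mol too low.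

Where does that top sit among the bond changes? On the position: the blind forecast that the transition state would be late does not hold: judged by how far the bond changes have come, the transition state is central.

Past the top, the thing to watch is again the pair of distances from N1, along with the energy that remains. Further toward the product end, 75% into the stretch of the path in which the bonds change, the electronic energy at B3LYP-D3(BJ)/def2-SVP in the gas phase stands at 66.2 kcal/mol above the minimum at the reactant end of the path; N1-C5 is 1.50 Å long (bond order 0.88), N1-C3 is 1.99 Å long (0.31).

Do the bond changes fall into separate phases? On the shape of the path: the blind forecast that the path would run in two stages does not hold: along the path the bonds change in one stage.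

That leaves the matter of which of the two bonds at nitrogen moves ahead of the other. On the sequence: the forecast that N1-C3 would change before N1-C5 along the path has the numbers leaning against it: they put N1-C5 ahead, though not by enough on every measure for a firm call.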